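One bond has to break and none has to form in `O=[N+]([O-])c1ccc([C@@H:7]2[CH2:3][C:2](C(F)(F)F)=[N:5]2)cc1>>O=[N+]([O-])c1ccc(/[CH:7]=[N:5]/[C:2](C(F)(F)F)=[CH2:3])cc1`: the ring bond C3-C7 breaks, and the ring opens. The reactant is a four-membered ring of three carbons and one nitrogen, with a carbon-nitrogen double bond inside the ring. C2, the carbon of that double bond, bears the trifluoromethyl group and is joined to N5 and to the methylene carbon C3. N5 carries no group outside the ring, and its second ring neighbour is C7. C7 is the stereocentre of the ring: it bears one hydrogen and a phenyl ring with a nitro group at the position opposite the attachment to C7. C3 carries two hydrogens. Along the opening, C2-N5 drops to a single bond, N5-C7 rises to a double bond and C3-C2 rises to a double bond. The product is an open chain with a double bond at each end, running from the methylene end C3 through C2 and N5 to C7. The stereocentre at C7 is gone: this carbon now bears its hydrogen and aryl ring on a carbon-nitrogen double bond, drawn with the aryl ring and C2 on opposite sides. This reaction's class has a card (a summary in numbers, counted over reactions of one class), which rests on 32 reactions of our own computing; each is, as drawn, a four-electron ring opening of a 1-azetine; they all start from a 1-azetine with a methoxy, phenyl or trifluoromethyl group at position 2 and an aryl or hetaryl group at position 4; of each the card counts the path that forms the new carbon-nitrogen double bond in the (E) form. Measured from the minimum at the reactant end of the path, every barrier here is an electronic energy at ωB97M-V/def2-TZVP//B3LYP-D3(BJ)/def2-SVP in the gas phase. With 31.5 kcal/mol as their median, eight of ten of the card's barriers fall between 30.4 kcal/mol and 34.4 kcal/mol. With each member left out in turn, the median of the others misses its barrier by 1.6 kcal/mol on the mean and comes within two kcal/mol for 69% of them. The other members' median gives this reaction 31.7 kcal/mol. 31.1 kcal/mol is the barrier from this reaction's own calculation. That lies inside the span of the card's middle eight tenths. The estimate came out 0.6 kcal/mol too high, a miss smaller than the card's mean error of 1.6 kcal/mol. At the saddle point, C3-C7: between 2.09 Å and 2.16 Å in eight of ten of the card's reactions, 2.10 Å by the card's estimate, 2.10 Å in the calculation.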